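`C/[N+:2]([CH2-:6])=[CH:7]\C#N.CO[CH:3]=[CH2:1]`

Two bonds to make, C7-C1 and C6-C3, and the step as drawn is `C/[N+:2]([CH2-:6])=[CH:7]\C#N.CO[CH:3]=[CH2:1]>>CO[C@H:3]1[CH2:6][N:2](C)[C@@H:7](C#N)[CH2:1]1`. As drawn, from left to right, this step is a 1,3-dipolar cycloaddition of an azomethine ylide to an alkene.

Notes on the partners. The azomethine ylide is `[CH2-:6]/[N+:2](C)=[CH:7]/C#N`. Its centre is N2, formally positive, bearing a methyl group and joined to C6 and C7. C6 is a methylene end with the formal negative charge, tied to N2 by a single bond as drawn. C7 carries one hydrogen and the cyano group and is double-bonded to N2. The alkene is `[CH2:1]=[CH:3]OC`: C3 carries the methoxy group and one hydrogen, C1 is a methylene end, and the two share a double bond.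

C7-C1 forms between the cyano-bearing carbon and the alkene's methylene end. C6-C3 forms between the ylide's methylene end and the methoxy-bearing carbon. C1-C3 drops to a single bond. The double bond that N2 has in the ylide is a single bond in the product, and the formal charges are gone.

New in `CO[C@@H:3]1[CH2:1][C@H:7](C#N)[N:2](C)[CH2:6]1` is a five-membered ring of N2, C6, C3, C1 and C7: N2 is a neutral amine nitrogen with its methyl group, C3 a stereocentre with methoxy, C7 a stereocentre with cyano.

The two barriers told here count from the separated molecules; in this class two molecules meet at the saddle point; all at B3LYP-D3(BJ)/def2-SVP, geometries and harmonic frequencies too, as ideal gases at 298.15 K and 1 atm each. To the electronic barrier are added the changes in zero-point energy and thermal enthalpy and the entropy term, which is minus the temperature times the change in entropy. In electronic energy the barrier is 4.6 kcal/mol, in free energy 17.6 kcal/mol: this step's correction comes to +13.0 kcal/mol. +12.5 kcal/mol is the entropy term by itself: where two molecules moved and turned freely, one unit does so at the saddle point, and the rest has become vibration. 62 of this class's steps give a median correction of +14.4 kcal/mol; their middle four fifths span +13.5 kcal/mol to +15.2 kcal/mol; the step told here lies under that range. With 14.4 kcal/mol added, the electronic barrier met the barrier in free energy within 0.9 kcal/mol in at least four of five counted steps; the same serves for a further step of the class. Tried on this step: 4.6 kcal/mol and 14.4 kcal/mol add up to 19.0 kcal/mol; the calculation gives 17.6 kcal/mol: 1.4 kcal/mol off, outside the margin.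

How often such an estimate holds was counted on some computed cases of the class; for further cases it may hold less often.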